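`FC(F)(F)[C:3]#[N+:8][O-:9].CO/[CH:4]=[CH:2]/C#N`

At the saddle point the reacting atoms form a ring of five atoms: C3, N8 and O9 of one molecule, C2 and C4 of the other. The three-atom unit belongs to `FC(F)(F)[C:3]#[N+:8][O-:9]`, in which C3 carries a trifluoromethyl group, N8 bears a formal positive charge and O9 a formal negative one. The two-atom unit is the carbon-carbon double bond of `CO/[CH:4]=[CH:2]/C#N`; C4 holds the methoxy group and C2 the cyano group. In the product `CO[C@@H:4]1[O:9][N:8]=[C:3](C(F)(F)F)[C@H:2]1C#N` C3 is joined to C2 and O9 to C4. Two bonds form, C3-C2 and O9-C4. C3-N8, drawn triple in the reactant, becomes a double bond, and C2-C4 drops to a single bond. The formal charges on N8 and O9 are gone in the product, and both C2 and C4 have become stereocentres.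

The saddle point and the minima on both sides were optimised at B3LYP-D3(BJ)/def2-SVP in the gas phase; the remaining levels are single points on those structures. How high is the barrier at the geometry's own level? What does each of the other levels give for it, and for the reaction energy? By how much does each barrier differ from that of the geometry's own level?

A convention comes before the energies: barriers are counted from the separated molecules; unless something else is named they are given in electronic energy, in the gas phase, at B3LYP-D3(BJ)/def2-SVP. With the optimisation comes a 7.7 kcal/mol barrier in electronic energy above the separated molecules at B3LYP-D3(BJ)/def2-SVP in the gas phase. Keeping the functional and exchanging the basis set yields a 6.2 kcal/mol barrier in electronic energy above the separated molecules at B3LYP-D3(BJ)/6-31G(d)//B3LYP-D3(BJ)/def2-SVP in the gas phase. The next level in the series returns an 11.1 kcal/mol barrier in electronic energy above the separated molecules at PBE0-D3(BJ)/def2-TZVP//B3LYP-D3(BJ)/def2-SVP in the gas phase. The remaining level has a 14.9 kcal/mol barrier in electronic energy above the separated molecules at ωB97X-D/def2-TZVP//B3LYP-D3(BJ)/def2-SVP in the gas phase.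

The reaction energies are taken in the same order of levels. The ring closure has a reaction energy of -41.6 kcal/mol in electronic energy between the separate, relaxed molecules of the two sides at B3LYP-D3(BJ)/def2-SVP in the gas phase. The second entry is a reaction energy of -45.3 kcal/mol in electronic energy between the separate, relaxed molecules of the two sides at B3LYP-D3(BJ)/6-31G(d)//B3LYP-D3(BJ)/def2-SVP in the gas phase. Then comes a reaction energy of -45.1 kcal/mol in electronic energy between the separate, relaxed molecules of the two sides at PBE0-D3(BJ)/def2-TZVP//B3LYP-D3(BJ)/def2-SVP in the gas phase. The series closes with a reaction energy of -43.9 kcal/mol in electronic energy between the separate, relaxed molecules of the two sides at ωB97X-D/def2-TZVP//B3LYP-D3(BJ)/def2-SVP in the gas phase.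

What remains are the shifts of the barrier. Set against B3LYP-D3(BJ)/def2-SVP, B3LYP-D3(BJ)/6-31G(d)//B3LYP-D3(BJ)/def2-SVP lowers the barrier, counted from the separated molecules, by 1.4 kcal/mol, both in electronic energy in the gas phase. Set against B3LYP-D3(BJ)/def2-SVP, PBE0-D3(BJ)/def2-TZVP//B3LYP-D3(BJ)/def2-SVP raises the barrier, counted from the separated molecules, by 3.4 kcal/mol, both in electronic energy in the gas phase. Set against B3LYP-D3(BJ)/def2-SVP, ωB97X-D/def2-TZVP//B3LYP-D3(BJ)/def2-SVP raises the barrier, counted from the separated molecules, by 7.3 kcal/mol, both in electronic energy in the gas phase.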